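I start from the drawing: `C[Si:2](C)(C)[O:8]/[CH:5]=[CH:3]\[C:6](c1ccoc1)=[O:7]>>C[Si:2](C)(C)[O:7]/[C:6](c1ccoc1)=[CH:3]\[CH:5]=[O:8]`.

The forecaster thought of silicon travelling between the two oxygen ends of one conjugated chain. As drawn, from left to right, this step is a 1,5-shift of a silyl group between the two oxygens of a silyl enol ether of a 1,3-dicarbonyl compound.

I read the structures myself before anything else. On the left, O8 carries silicon, and silicon carries three methyl groups. O8 sits on C5, and C5 is double-bonded to C3. C3 is joined to C6, which is a ketone carbon with O7 as its carbonyl oxygen. The furan ring stays on C6 in both drawings. On the right, O7 carries silicon, C6 is double-bonded to C3, and C5 is an aldehyde carbon with O8 as its carbonyl oxygen. Nothing leaves and nothing enters. The chain runs from O8 through C5, C3 and C6 to O7. Now I count what must change. At silicon, O7-Si2 forms and O8-Si2 breaks. In the chain, C5-O8 rises to a double bond and O7-C6 drops to a single bond. C6-C3 rises to a double bond and C3-C5 drops to a single bond. I commit to that inventory.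

Back to the forecast. The forecaster pictured a cyclic transition state with silicon bound to both oxygens. It pictured silicon as pentacoordinate there. It reasoned that silicon would tolerate this hypervalent arrangement well. The forecaster expected the barrier to lie under that of a comparable proton or carbon shift. It judged that both silicon-oxygen partial bonds should lie between a normal covalent bond and a nonbonded contact. It reasoned that the furan ring on C6 should slightly favour the product side. The forecaster reasoned that this should make O7-Si2 marginally shorter than O8-Si2, mistakenly running Hammond's postulate backwards: a favoured product points to an earlier transition state, with a longer forming bond. It pictured a nearly symmetric bonding pattern at the transition state. It concluded that the transition state would be central.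

Now I go to the calculation, one question at a time. Barriers are counted from the reactant at its lowest located minimum; unless something else is named they are given in electronic energy, in the gas phase, at PBE0-D3(BJ)/def2-SVP//B3LYP-D3(BJ)/def2-SVP.

Where do the two ends of the step stand? The calculation arrives at a reaction energy in electronic energy between the separate, relaxed molecules of the two sides at PBE0-D3(BJ)/def2-SVP//B3LYP-D3(BJ)/def2-SVP in the gas phase that comes to 0.0 kcal/mol.

How high is the pass between them? Here the computed answer is a 9.0 kcal/mol barrier in electronic energy above the reactant at its lowest located minimum at PBE0-D3(BJ)/def2-SVP//B3LYP-D3(BJ)/def2-SVP in the gas phase. The blind forecast of 25.0 kcal/mol for the barrier in electronic energy above the reactant at its lowest located minimum at PBE0-D3(BJ)/def2-SVP//B3LYP-D3(BJ)/def2-SVP in the gas phase lies 16.0 kcal/mol over the calculated value.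

Next I look at silicon, and I take the bond it leaves. The path opens with O8-Si2 at 1.73 Å at the reactant end of the path. The saddle point then has O8-Si2 at 1.94 Å at the transition state. The forecast of 2.05 Å for O8-Si2 is 0.11 Å longer than the calculated value and counts as a hit.

Now the bond silicon gains. The path closes with O7-Si2 at 1.72 Å at the product end of the path. The optimised saddle point has O7-Si2 at 1.96 Å at the transition state. The forecast of 1.95 Å for O7-Si2 is 0.01 Å shorter than the calculated value and counts as a hit. I set the two distances side by side. O7-Si2 at the transition state, 1.96 Å, and O8-Si2, 1.94 Å, are about the same.

Distances alone leave the bonding open, so I turn to the electrons. Bond orders are Wiberg bond orders in the IAO basis and charges are IAO charges, at B3LYP-D3(BJ)/def2-SVP.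

I begin with the oxygens and silicon. On O8 I set a charge of -0.52 e on O8 at the reactant end of the path beside a charge of -0.45 e on O8 at the transition state. On O7 I set a charge of -0.48 e on O7 at the reactant end of the path beside a charge of -0.48 e on O7 at the transition state. Silicon shows a charge of 1.29 e on Si2 at the reactant end of the path and a charge of 1.25 e on Si2 at the transition state.

Then the chain, bond by bond. The carbon-carbon links show a bond order of 1.30 for C6-C3 and a bond order of 1.41 for C3-C5. The carbon-oxygen links show a bond order of 1.43 for C5-O8 and a bond order of 1.38 for O7-C6.

The two bonds at silicon come next. The saddle point has a bond order of 0.44 for O7-Si2 and a bond order of 0.45 for O8-Si2.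

How far has each of them come? O7-Si2 has made 61% of its change in bond order. O8-Si2 has made 36% of its change in bond order. The two forming and breaking bonds have made 49% of their change in bond order on average. The blind forecast that the transition state would be central holds: the transition state is central.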